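How much does the barrier of this step depend on the kind of calculation, and what do I allow for on a next step of its class?

Start with the drawing, `C1CC1S[C:1]([O:3][CH2:4][CH:5]=[CH2:8])=[S:7]>>C1CC1S[C:1](=[O:3])[S:7][CH2:8][CH:5]=[CH2:4]`, and with the groups on the reacting atoms. The step drawn here, read from left to right, is a concerted [3,3] rearrangement of an O-allylic thiono compound to the S-allylic thiolo compound.

In the reactant `[CH2:8]=[CH:5][CH2:4][O:3][C:1](=[S:7])SC1CC1`, C1 has three neighbours: O3 by a single bond, S7 by a double bond, and a second sulfur atom that bears a cyclopropyl ring. O3 bears an allyl group. Its methylene carbon C4 is joined to C5, and C5 is joined by a double bond to the terminal methylene carbon C8. S7 bears nothing beyond C1.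

In the step, S7-C8 forms and O3-C4 breaks. C1-O3 rises to a double bond and S7-C1 drops to a single bond. In the allyl chain, C4-C5 rises to a double bond and C5-C8 drops to a single bond. What is new in the product `[CH2:4]=[CH:5][CH2:8][S:7][C:1](=[O:3])SC1CC1`: C1 is a carbonyl carbon bearing two sulfur atoms, S7 bears the allyl group through C8, and C4 is the terminal methylene carbon of the alkene.

Counted from the reactant at its lowest located minimum: electronic energies, gas phase, geometries from B3LYP-D3(BJ)/def2-SVP throughout. The transition state computed for this step is a boat. -1.5 kcal/mol: by so much this step's barrier moves from B3LYP-D3(BJ)/def2-SVP, 25.7 kcal/mol, to B3LYP-D3(BJ)/def2-TZVP, 24.2 kcal/mol. The 201 steps of its class computed alike show -1.4 kcal/mol in the median for that change, eight of ten between -2.1 kcal/mol and -0.8 kcal/mol: this step lies inside that span. To estimate the barrier at B3LYP-D3(BJ)/def2-TZVP of a next step computed alike, take its barrier at B3LYP-D3(BJ)/def2-SVP, add the median of the class and keep 0.7 kcal/mol as allowance; eight of ten or more of the counted steps lay inside. This step's own barriers, 25.7 kcal/mol at B3LYP-D3(BJ)/def2-SVP and 24.2 kcal/mol at B3LYP-D3(BJ)/def2-TZVP, differ by 1.5 kcal/mol; with the median added the sum reads 24.3 kcal/mol and misses by 0.1 kcal/mol: within the allowance. This step is not among the 201 steps counted.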